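Look at what sits on the reacting atoms before anything else. In `O[C:8](O)=[CH2:6]` the carbon C8 carries two hydroxyl groups, and its neighbour C6 is a plain methylene end. In `C[CH2:1][CH3:9]` the carbon C1 is the middle carbon, with a methyl group on it, and C9 is a terminal methyl carbon. The products are `C[CH:1]=[CH2:9]` and `O[CH:8](O)[CH3:6]`.

Which bonds have to change? Four bonds to hydrogen. C1-H1 breaks and C9-H9 breaks on the propane side. H1-C8 forms and H9-C6 forms on the other partner. The single bond C1-C9 rises to a double bond, and C8-C6 drops to a single bond. Count the atoms involved, C1, H1, C8, C6, H9, C9, and you have a ring of six at the saddle point.

What would you guess from the drawing alone? A forecaster who saw only the structures reasoned that stretching two strong bonds to hydrogen at once should be costly. It reasoned that the two hydroxyl groups polarise the double bond, and that H1 should go to C8 with hydride-like character while H9 should go to C6 with proton-like character. The forecaster thought that this polarisation and a weaker bond to hydrogen at the middle carbon should take something off the barrier, but it expected the barrier to stay very high. It also expected C1-H1 to be the further advanced bond and the new H9-C6 bond to be less formed, so the forecaster guessed a moderately stretched C1-H1 and a distinctly longer H9-C6.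

Now the geometry at the saddle point. The calculation gives H1-C8 at 1.36 Å and H9-C6 at 1.40 Å and C1-H1 at 1.35 Å and C9-H9 at 1.37 Å at the transition state. On the breaking bond at the middle carbon, the forecast of 1.40 Å for C1-H1 came out 0.05 Å too long, which counts as a hit. On the new bond at the methylene end, the forecast of 1.55 Å for H9-C6 came out 0.15 Å too long, which counts as a hit.

How far has each bond come? You need a measure for that: charges are IAO charges and bond orders are Wiberg bond orders in the IAO basis, at B3LYP-D3(BJ)/def2-SVP on the data set's geometries. For the two breaking bonds, the calculation finds that the bond order of C1-H1 at the transition state, 0.48, and that of C9-H9, 0.49, are about the same. For the two forming ones, the bond order of H1-C8 at the transition state, 0.45, and that of H9-C6, 0.46, are about the same. Put as shares of the change, on average the four forming and breaking bonds stand at 49% of their change in bond order at the transition state, and at the transition state, H1-C8 and H9-C6 are about equally far along. The calculation also gives a synchronicity of 0.99 at the transition state. On the pair that was singled out, the blind forecast that C1-H1 would be further along than H9-C6 at the transition state stays open: the calculation does not settle it. Where does the saddle point stand between the two sides? By the calculation, the saddle point is central.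

Is there a sign of the hydride and proton picture in the charges? The calculation gives a charge of 0.11 e on H1 at the transition state and a charge of 0.14 e on H9. The two carbons that receive them show a charge of 0.32 e on C8 and a charge of -0.40 e on C6.

Only now the energies, and a word on conventions: energies are given in electronic energy at B3LYP-D3/TZVP in the gas phase, unless something else is named, and a barrier is counted from the separate reactants, each as the data set optimised it on its own. The energies are the RGD1 data set's own, at B3LYP-D3/TZVP; the set assigned the saddle point to this reaction with a trained classifier and reports no path followed from it at a DFT level; bond orders and charges are ours, at B3LYP-D3(BJ)/def2-SVP on the data set's geometries. How high is the climb? The calculation gives a barrier of 47.8 kcal/mol in electronic energy at B3LYP-D3/TZVP in the gas phase (above the separate reactants, each as the data set optimised it on its own). Held against that, the blind forecast of 57.0 kcal/mol for the barrier in electronic energy at B3LYP-D3/TZVP in the gas phase (above the separate reactants, each as the data set optimised it on its own) came out 9.2 kcal/mol too high. How do the two sides compare? The calculation gives a reaction energy of -1.5 kcal/mol in electronic energy at B3LYP-D3/TZVP in the gas phase (between the molecules of the two sides, each as the data set optimised it on its own). For the way back, from propene and the diol, it gives a 49.3 kcal/mol reverse barrier in electronic energy at B3LYP-D3/TZVP in the gas phase (above the separate products, each as the data set optimised it on its own). A second calculation, at the more reliable ωB97M-V/def2-TZVP//B3LYP-D3(BJ)/def2-SVP and with each molecule at its lowest located minimum, gives this step a forward barrier of 59.8 kcal/mol and a reaction energy of +3.1 kcal/mol. In electronic energy the step is therefore uphill, not downhill.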